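`CC(=O)[C@@H:7](C)[C:8]#[N:3]`

What has to change in this small ketone for its cyano group to end up as an isocyano group?

C7-N3 has to form and C7-C8 has to break, and the labelled reaction lays out both: `CC(=O)[C@@H:7](C)[C:8]#[N:3]>>CC(=O)[C@@H:7](C)[N+:3]#[C-:8]`. What changes in this step is this: a carbon-nitrogen bond forms and a carbon-carbon bond breaks; the class of this step holds steps that start from one molecule, taken from two public data sets and computed anew, that share one pattern of such changes with it. The class takes in which changing bonds share an atom and leaves out all else in a structure; in size the members go up to 10 non-hydrogen atoms.

Let us take the drawing patiently, with the reactant as our starting point. It is an open-chain ketone, and its carbonyl carbon carries a methyl group on one side and C7 on the other. C7 is a stereocentre with four different neighbours: a hydrogen, a methyl group, that carbonyl carbon and C8. It is also the atom that C7-N3 and C7-C8 have in common. C8 is the carbon of the cyano group, with a single bond to C7 and a triple bond to N3. N3 is the terminal atom of the reactant, bonded to C8 alone. No atom in this molecule carries a formal charge, and it holds no ring.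

The product is an isocyanide, an isomer of the reactant. The new C7-N3 bond gives N3 a second neighbour and a formal positive charge. C8, now bonded to N3 alone, is the terminal atom and bears a formal negative charge. N3 is drawn in the place of C8 at the stereocentre.

The two barriers are taken from the minimum at the reactant end of the path; one level serves throughout, B3LYP-D3(BJ)/def2-SVP in the gas phase, for geometries and harmonic frequencies too; in this class one molecule passes through the saddle point. The zero-point energy is the vibrational energy left at absolute zero; the saddle point's share less the starting point's is added to the electronic barrier. -1.9 kcal/mol: that is the correction of this step, whose barrier is 61.2 kcal/mol in electronic energy and 59.3 kcal/mol with zero-point energy. The class is counted over 250 steps: their median correction is -2.1 kcal/mol, and four in five of them fall between -3.1 kcal/mol and -1.7 kcal/mol; the step told here lies inside that range. A margin of 1.0 kcal/mol around the electronic barrier less 2.1 kcal/mol took in at least four in five of these steps: keep it for a further step. Applied here the rule yields 59.1 kcal/mol, the calculation 59.3 kcal/mol; that leaves 0.2 kcal/mol, which is inside the margin.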